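Can you take me through this step, bond by bond, and tell me what its barrier comes to?

Gladly, and we begin with what sits on the reacting atoms in the drawing: `CC[C@@H:6](C1CCC1)[C:3](=O)[N:1]=[N+:8]=[N-:4]>>CC[C@@H:6](C1CCC1)[N:1]=[C:3]=O.[N:8]#[N:4]`.

The step drawn here, read from left to right, is a Curtius rearrangement.

Look at the left side. The reactant `CC[C@H:6]([C:3](=O)[N:1]=[N+:8]=[N-:4])C1CCC1` is a single molecule, an acyl azide. C3 is the carbonyl carbon: it carries a double bond to its oxygen, a single bond to N1 and a single bond to C6. C6 is a saturated stereocentre, and besides C3 it bears one hydrogen, an ethyl group and a cyclobutyl group. The ring of that cyclobutyl group has four carbons, and none of its bonds is among those that change. The azide chain runs N1, N8, N4. N1 is joined to C3 and double-bonded to N8, N8 carries a formal positive charge, N4 carries a formal negative charge, and N8-N4 is drawn as a double bond.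

Now the changes, all in the same step. Two bonds break: C6-C3 and N1-N8. One bond forms: C6-N1. C3-N1 rises to a double bond, and N8-N4 rises to a triple bond.

Two molecules stand on the right side. New in `CC[C@H:6]([N:1]=[C:3]=O)C1CCC1` is the isocyanate group: C6 now bears N1 in the place that C3 held at the stereocentre, N1 is double-bonded to C3, and C3 bears two double bonds and no carbon. Beside it stands `[N:8]#[N:4]`, dinitrogen, made of N8 and N4, with both formal charges gone.

B3LYP-D3(BJ)/def2-SVP for energies, geometries and harmonic frequencies alike, an ideal gas at 298.15 K and 1 atm; in this class one molecule passes through the saddle point, and barriers count from the reactant at its lowest located minimum.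

From electronic to Gibbs free energy a barrier adds three changes: zero-point energy, thermal enthalpy, and entropy times minus the temperature.

The barrier goes from 33.5 kcal/mol in electronic energy to 30.0 kcal/mol in free energy: by -3.5 kcal/mol.

By itself the entropy term is -1.0 kcal/mol: on one molecule's way to the saddle point, translation and nearly all rotation stay as they were.

In the 220 reactions counted for this class the median correction is -3.6 kcal/mol, four in five from -4.9 kcal/mol to -3.1 kcal/mol; here it lies inside that range.

For a further reaction of the class: its electronic barrier less 3.6 kcal/mol, margin 1.3 kcal/mol: enough in at least four of five counted reactions.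

What the median correction gives here, 29.9 kcal/mol, misses the computed 30.0 kcal/mol by 0.1 kcal/mol: inside the margin. This step's electronic barrier is better taken from ωB97M-V/def2-TZVP, which on the same geometries gives 25.8 kcal/mol.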